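`C=C/[CH:5]=[N+:8](/C)[O-:1].FC[C:3]#[CH:7]>>C=C[C@@H:5]1[N:8](C)[O:1][CH:7]=[C:3]1CF`

`C=C/[CH:5]=[N+:8](/C)[O-:1].FC(F)(F)OC[C:3]#[CH:7]>>C=C[C@H:5]1[N:8](C)[O:1][CH:7]=[C:3]1COC(F)(F)F`

The pair shown is made of two reactions of a single class: each time, from left to right as drawn, a 1,3-dipolar cycloaddition of a nitrone to an alkyne.

The fluoro member carries a fluorine atom where the trifluoromethoxy member carries a trifluoromethoxy group, bonded through its oxygen; this group is the one change between the two reactions. On the left-hand side of each reaction stand two molecules: the nitrone, identical in both members, with C5 double-bonded to N8 and O1 attached to N8, and a terminal alkyne with its triple bond between C3 and C7. On the right-hand side of each stands one molecule, with a five-membered ring of C5, N8, O1, C7 and C3. In both members, two bonds form, C5-C3 and O1-C7. C5-N8 drops to a single bond. C3-C7, triple on the left, is a double bond on the right. The positive charge on N8 and the negative charge on O1 are gone from the right-hand side. No link between two atoms is lost. On the left, the changed group stands on the methylene carbon attached to C3 of the alkyne; on the right, it stands on that methylene carbon, now a substituent on C3 of the ring. On both sides, that one carbon separates the group from C3, and the group stands on no atom whose bonds change.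

Structures are not part of the comparison: reactants and products are the gas-phase ones in both media; a difference of 1.0 kcal/mol or less is too close to call; above that, the lower reaction energy is the more negative or less positive one; the four reaction energies are electronic energies, computed at B3LYP-D3(BJ)/def2-SVP; right-hand side less left-hand side, taken between the separate, relaxed molecules of the two sides: that is either member's reaction energy. In the gas phase, -46.1 kcal/mol is computed as the reaction energy of the fluoro member, -47.7 kcal/mol as that of the trifluoromethoxy member; the difference comes to 1.6 kcal/mol, and the lower value belongs to the trifluoromethoxy member. Taken in a conductor-like polarizable continuum model of acetonitrile, the reaction energy is -40.7 kcal/mol in the fluoro member's case and -42.2 kcal/mol in the trifluoromethoxy member's, so that the trifluoromethoxy member lies 1.5 kcal/mol lower. Subtracting the fluoro member's reaction energy from the trifluoromethoxy member's gives the energy of a formal exchange: the trifluoromethoxy member's reaction forwards, the fluoro member's backwards. From the gas phase to the conductor-like model of acetonitrile, +5.4 kcal/mol is the shift of the fluoro member's reaction energy and +5.5 kcal/mol that of the trifluoromethoxy member's; that takes the difference from -1.6 kcal/mol to -1.5 kcal/mol: a change of 0.1 kcal/mol. Within the class (482 counted pairs from 461 reactions), a reaction energy shifts by 5.3 kcal/mol in the median, a difference by 0.4 kcal/mol (sizes only); eight in ten differences change by 0.9 kcal/mol at most; a lower member is named in the gas phase in 315 pairs; in the conductor-like model of acetonitrile that member stays lower in 285, gives way in none, and the call is too close in 30; this pair is one of the pairs counted for the class. For a pair of the class that was not counted, take the difference in the conductor-like model of acetonitrile to be its value in the gas phase: within 0.9 kcal/mol of that value eight times out of ten; of the 315 ranked pairs the ranking survives in 285; a difference changes by 0.4 kcal/mol in the median, a reaction energy on its own shifts by 5.3 kcal/mol: at least twice as much; the accuracy of the continuum model is not what these counts test. Carried over unchanged, this pair's difference would be off by 0.1 kcal/mol, within the 0.9 kcal/mol allowed; and the trifluoromethoxy member keeps the lower reaction energy from the gas phase to the conductor-like model of acetonitrile.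

How often such an estimate holds was counted on some computed cases of the class; for further cases it may hold less often.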